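The bonds to be made and broken stand in the reaction as drawn, `C[C:4](CC1OCCO1)=[O+:8][BH3-:3]>>C[C@@H:4](CC1OCCO1)[O:8][BH2:3]`: H3-C4 forms and B3-H3 breaks. As drawn, from left to right, this step is a hydride shift from boron to carbon in the Lewis adduct of a borane and a carbonyl compound. In the reactant, C4 carries a methyl group and a methylene group that leads to a five-membered ring with two oxygen atoms, and a double bond joins it to O8, which bears the positive formal charge. O8 is bonded to B3, which bears the negative formal charge and three hydrogens, among them H3. In the product, C4 holds the former H3, C4-O8 drops to a single bond, and both formal charges are gone.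

How high is the saddle point that separates these two structures? And when one speaks of the barrier of this step, which number is meant: in which kind of energy, at which level, in which medium?

Unless something else is named, an energy here is an electronic energy at ωB97M-V/def2-TZVP on geometries from B3LYP-D3(BJ)/def2-SVP in the gas phase, and a barrier is counted from the reactant at its lowest located minimum. The calculation gives the step a 14.2 kcal/mol barrier in electronic energy above the reactant at its lowest located minimum at ωB97M-V/def2-TZVP//B3LYP-D3(BJ)/def2-SVP in the gas phase. Every other kind of energy starts from that bare electronic figure.

Zero-point energy comes in next, and with it the step shows a 13.0 kcal/mol barrier in electronic energy with zero-point energy above the reactant at its lowest located minimum at ωB97M-V/def2-TZVP//B3LYP-D3(BJ)/def2-SVP in the gas phase. Going from electronic energy to electronic energy with zero-point energy at B3LYP-D3(BJ)/def2-SVP in the gas phase lowers the barrier, counted from the reactant at its lowest located minimum, by 1.2 kcal/mol.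

The enthalpy of activation is the enthalpy of the saddle point counted from that of the reactant. For this step it appears as a 12.8 kcal/mol barrier in enthalpy above the reactant at its lowest located minimum at ωB97M-V/def2-TZVP//B3LYP-D3(BJ)/def2-SVP in the gas phase. Going from electronic energy to enthalpy at B3LYP-D3(BJ)/def2-SVP in the gas phase lowers the barrier, counted from the reactant at its lowest located minimum, by 1.4 kcal/mol.

In free energy the step shows a 13.1 kcal/mol barrier in free energy (harmonic, 1 atm) above the reactant at its lowest located minimum at ωB97M-V/def2-TZVP//B3LYP-D3(BJ)/def2-SVP in the gas phase. Going from electronic energy to free energy (harmonic, 1 atm) at B3LYP-D3(BJ)/def2-SVP in the gas phase lowers the barrier, counted from the reactant at its lowest located minimum, by 1.1 kcal/mol. The treatment of the low modes comes next, and it brings a 13.2 kcal/mol barrier in free energy (low modes after Grimme, 1 atm) above the reactant at its lowest located minimum at ωB97M-V/def2-TZVP//B3LYP-D3(BJ)/def2-SVP in the gas phase. The standard state is the remaining choice of this kind. The harmonic treatment gives a 13.1 kcal/mol barrier in free energy (harmonic, 1 M) above the reactant at its lowest located minimum at ωB97M-V/def2-TZVP//B3LYP-D3(BJ)/def2-SVP in the gas phase, and the treatment of the low modes gives a 13.2 kcal/mol barrier in free energy (low modes after Grimme, 1 M) above the reactant at its lowest located minimum at ωB97M-V/def2-TZVP//B3LYP-D3(BJ)/def2-SVP in the gas phase. Going from electronic energy to free energy (harmonic, 1 M) at B3LYP-D3(BJ)/def2-SVP in the gas phase lowers the barrier, counted from the reactant at its lowest located minimum, by 1.1 kcal/mol.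

Keeping the structures of the saddle point and of the minima on both sides as B3LYP-D3(BJ)/def2-SVP gave them, the barrier in electronic energy above the reactant at its lowest located minimum in the gas phase is 16.4 kcal/mol at B3LYP-D3(BJ)/def2-SVP, 15.6 kcal/mol at B3LYP-D3(BJ)/6-31G(d), 14.0 kcal/mol at M06-2X/6-311+G(d,p), 15.0 kcal/mol at ωB97X-D/def2-TZVP and 14.2 kcal/mol at ωB97M-V/def2-TZVP. With the functional kept and the basis set changed, set against B3LYP-D3(BJ)/def2-SVP, B3LYP-D3(BJ)/6-31G(d)//B3LYP-D3(BJ)/def2-SVP moves the barrier, counted from the reactant at its lowest located minimum, by 0.8 kcal/mol, which counts as about the same, both in electronic energy in the gas phase. With functional and basis set both changed, set against B3LYP-D3(BJ)/def2-SVP, ωB97X-D/def2-TZVP//B3LYP-D3(BJ)/def2-SVP lowers the barrier, counted from the reactant at its lowest located minimum, by 1.4 kcal/mol, both in electronic energy in the gas phase. In the same way, set against B3LYP-D3(BJ)/def2-SVP, M06-2X/6-311+G(d,p)//B3LYP-D3(BJ)/def2-SVP lowers the barrier, counted from the reactant at its lowest located minimum, by 2.4 kcal/mol, both in electronic energy in the gas phase.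

A continuum around the molecule is the remaining variation. Going from the gas phase to a conductor-like polarizable continuum model of acetonitrile at B3LYP-D3(BJ)/def2-SVP, in electronic energy, raises the barrier, counted from the reactant at its lowest located minimum, by 2.0 kcal/mol. In a second model of that solvent, going from the gas phase to the SMD (solvation model based on density) continuum model of acetonitrile at B3LYP-D3(BJ)/def2-SVP, in electronic energy, raises the barrier, counted from the reactant at its lowest located minimum, by 2.5 kcal/mol. With a different solvent, going from the gas phase to a conductor-like polarizable continuum model of toluene at B3LYP-D3(BJ)/def2-SVP, in electronic energy, raises the barrier, counted from the reactant at its lowest located minimum, by 1.1 kcal/mol.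

Where does the step lead? The step ends with a reaction energy of -32.6 kcal/mol in electronic energy between the minima at the two ends of the path at B3LYP-D3(BJ)/def2-SVP in the gas phase. The path closes with a reaction energy of -32.6 kcal/mol in electronic energy between the minima at the two ends of the path at ωB97M-V/def2-TZVP//B3LYP-D3(BJ)/def2-SVP in the gas phase.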